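The bonds to make and break carry their atom labels in the reaction as drawn: `C/[CH:5]=[NH+:6]\[C-:2](C)N.C[CH3:8]>>C[CH2:5][NH:6][C:2](C)(N)[CH2:8]C`. What changes in this step is this: a carbon-carbon bond forms, a carbon-hydrogen bond forms, a carbon-hydrogen bond breaks and a carbon-nitrogen double bond becomes a single bond; the class of this step holds steps that start from two molecules, taken from a public data set and computed anew, that share one pattern of such changes with it. For the class it counts which bonds change and which of them share an atom, nothing else in the molecules; no member has more than 10 non-hydrogen atoms.

One molecule, `C/[CH:5]=[NH+:6]\[C-:2](C)N`, is an open chain of C5, N6 and C2 that carries two formal charges, plus on N6 and minus on C2, and no net charge. C5 bears a methyl group and one hydrogen, and a double bond joins it to N6. N6 bears one hydrogen and is joined to C2 by a single bond. C2 bears a methyl group and an amino group and has no hydrogen. The other molecule is ethane, `C[CH3:8]`, and C8 is one of its two carbons, with H8 among the three hydrogens on C8. C8-H8 breaks, C5-H8 forms at one end of the chain, and C2-C8 forms at the other. The product, `C[CH2:5][NH:6][C:2](C)(N)[CH2:8]C`, carries no formal charges. C5 has become the methylene carbon of an ethyl group on N6, with H8 as its new hydrogen. N6 is a neutral nitrogen with one hydrogen and single bonds to C5 and C2. C2 bears a new ethyl group through C8, beside its methyl group, its amino group and N6, and has four bonds to non-hydrogen atoms.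

The two barriers told here count from the separated molecules; in this class two molecules meet at the saddle point; all at B3LYP-D3(BJ)/def2-SVP, geometries and harmonic frequencies too, as ideal gases at 298.15 K and 1 atm each. A free energy of activation holds more than the electronic barrier: the changes in zero-point energy and thermal enthalpy, and the entropy change times minus the temperature. This step's barrier goes from 29.7 kcal/mol in electronic energy to 38.7 kcal/mol in free energy: by +9.0 kcal/mol. +11.1 kcal/mol is the entropy term by itself: where two molecules moved and turned freely, one unit does so at the saddle point, and the rest has become vibration. +9.7 kcal/mol is the median correction over 64 of the class's steps, and +8.0 kcal/mol to +11.4 kcal/mol holds four in five of them; the step told here lies inside that range. On a further step of the class add 9.7 kcal/mol to the electronic barrier and keep a margin of 1.7 kcal/mol: that held in at least four of five counted steps. The rule's answer for this step is 39.4 kcal/mol, the calculated barrier 38.7 kcal/mol; they part by 0.7 kcal/mol: inside the margin.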